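A: The forecaster had the drawn structures, the list of bonds that change, the chair shape of the path and the question. It had no number from any calculation. Shall we start where it started?

B: With the structures, then. What is there to read?

A: The reactant is `F[C@H:1]([CH2:7][CH:2]=[CH2:9])[CH:8]=[CH2:5]` and the product is `F/[CH:1]=[CH:8]/[CH2:5][CH2:9][CH:2]=[CH2:7]`. Fluorine sits on C1, and C1 carries both the methylene C7 and the vinyl carbon C8. On the other side C7 is joined to C2, which is doubly bonded to C9.

B: So the six carbons C1, C8, C5, C9, C2 and C7 make the ring of reacting atoms.

A: Yes. C7-C1 breaks. C9-C5 forms. C1-C8 rises to a double bond and C2-C7 rises to a double bond. C8-C5 drops to a single bond and C9-C2 drops to a single bond. Fluorine stays on C1 throughout and ends on a vinylic carbon.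

B: How did the forecaster get from there to a barrier?

A: The forecaster reasoned from the unsubstituted diene as its reference. It expected fluorine to give some stabilisation to radical character at the carbon whose bond breaks. It also thought, probably mistakenly, that fluorine would sit more comfortably on a planar carbon; fluorine is usually held to prefer a tetrahedral one. The forecaster concluded that the barrier should lie somewhat below that of the reference diene.

B: And the two partial bonds?

A: The forecaster argued that a substituent on the breaking end would open up the cyclic array at that end. It therefore expected the breaking bond to be the longer of the two partial bonds at the saddle point.

B: Where on the path did it put the saddle point?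

A: The forecaster reasoned that the pericyclic character of the shift would keep the transition state in the middle of the path.

B: Now the calculation. What does the geometry of the saddle point look like?

A: The chair saddle point shows lengths of 2.08 Å for C9-C5 and 2.05 Å for C7-C1 at the transition state. For scale, the calculation gives C7-C1 at 1.53 Å at the reactant end of the path and C9-C5 at 1.54 Å at the product end of the path. The saddle point is characterised by a single imaginary frequency of 558i cm-1.

B: Lengths are one measure. What about the bond orders?

A: A word on definitions: the charges are IAO charges and the bond orders are of Wiberg's kind, in the IAO basis, at B3LYP-D3(BJ)/def2-SVP. The calculation gives a bond order of 0.47 for C9-C5 at the transition state and a bond order of 0.47 for C7-C1. Around the rest of the ring it gives a bond order of 1.43 for C2-C7, a bond order of 1.38 for C1-C8 and a bond order of 1.44 for C9-C2. The remaining ring bond shows a bond order of 1.45 for C8-C5.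

B: How far along is the change as a whole?

A: By the calculation, on average the two forming and breaking bonds stand at 50% of their change in bond order. It also gives a synchronicity of 0.96 at the transition state, and the path has a single stage.

B: Does charge move at the fluorinated carbon?

A: The calculation finds C1 with a charge of 0.19 e at the reactant end of the path and then C1 with a charge of 0.17 e at the transition state.

B: Then the energies. What convention applies?

A: This one: unless something else is named, an energy here is an electronic energy with zero-point energy at ωB97M-V/def2-TZVP on geometries from B3LYP-D3(BJ)/def2-SVP in the gas phase, and a barrier is counted from the minimum at the reactant end of the path. The calculation gives a 39.0 kcal/mol barrier in electronic energy with zero-point energy above the minimum at the reactant end of the path at ωB97M-V/def2-TZVP//B3LYP-D3(BJ)/def2-SVP in the gas phase.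

B: And across the whole step?

A: The calculation gives a reaction energy of 1.5 kcal/mol in electronic energy with zero-point energy between the minima at the two ends of the path at ωB97M-V/def2-TZVP//B3LYP-D3(BJ)/def2-SVP in the gas phase.

B: Take the guesses one at a time. The height of the climb?

A: On that item, the blind forecast of 32.0 kcal/mol for the barrier in electronic energy with zero-point energy above the minimum at the reactant end of the path at ωB97M-V/def2-TZVP//B3LYP-D3(BJ)/def2-SVP in the gas phase came out 7.0 kcal/mol too low.

B: The new bond?

A: For its length, the blind forecast of 1.95 Å for C9-C5 at the transition state came out 0.13 Å too short, which counts as a hit.

B: The bond that is lost?

A: There, the forecast of 2.05 Å for C7-C1 came out exactly right, which counts as a hit.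

B: And the place of the saddle point on the path?

A: On that, the blind forecast that the transition state would be central holds: the saddle point is central.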